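`CCOC(=O)[C:4](COC/[CH:6]=[CH:9]/[CH:2]=[CH2:1])=[CH2:7]`

I start with the drawn groups. C4 carries the ester group and a methylene of the tether. C7 is a bare methylene, double-bonded to C4. C6 carries the other methylene of the tether, and the ether oxygen sits between those two methylenes. C6 is double-bonded to C9. C9 is joined to C2, and C2 is double-bonded to C1, a free methylene end.

Here is the step: `CCOC(=O)[C:4](COC/[CH:6]=[CH:9]/[CH:2]=[CH2:1])=[CH2:7]>>CCOC(=O)[C@:4]12COC[C@H:6]1[CH:9]=[CH:2][CH2:1][CH2:7]2`. As drawn, from left to right, this step is an intramolecular Diels-Alder reaction.

Two bonds form, C1-C7 and C6-C4. C2-C9 rises to a double bond. C1-C2, C9-C6 and C7-C4 each drop to a single bond. The product holds a six-membered ring fused to a five-membered ring with the oxygen in it.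

Now for what the structures would suggest. The forecaster reasoned that the ester group on C4 would polarize the C4-C7 double bond. It expected C7 to pair with C1 first and the bond at the substituted C4 to trail. The forecaster thought the short tether would mainly lower the cost of bringing the ends together. It concluded that both bonds would form in one stage with no intermediate between them. The forecaster judged that the ester and the tether would help the barrier, and that the substitution at C4 would add to it. The transition state should be central.

For the path I fix the terms. Barriers are counted from the minimum at the reactant end of the path; unless something else is named they are given in electronic energy, in the gas phase, at B3LYP-D3(BJ)/def2-SVP. By bond order is meant the Wiberg bond order in the IAO basis, by charge the IAO charge.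

I look at C1-C7 and C6-C4 now. 3% into the stretch of the path in which the bonds change, the electronic energy at B3LYP-D3(BJ)/def2-SVP in the gas phase stands at 7.2 kcal/mol above the minimum at the reactant end of the path; C1-C7 is 2.66 Å long (bond order 0.08), C6-C4 is 2.69 Å long (0.05).

Where does the transition state lie? The transition state lies at 41% of the stretch of the path in which the bonds change.

Now I want the height of that saddle point. The calculation gives a barrier of 15.4 kcal/mol in electronic energy above the minimum at the reactant end of the path at B3LYP-D3(BJ)/def2-SVP in the gas phase. Beside it stands a barrier of 20.1 kcal/mol in electronic energy above the minimum at the reactant end of the path at ωB97M-V/def2-TZVP//B3LYP-D3(BJ)/def2-SVP in the gas phase. On the height of the climb, the blind forecast of 22.0 kcal/mol for the barrier in electronic energy above the minimum at the reactant end of the path at B3LYP-D3(BJ)/def2-SVP in the gas phase lies 6.6 kcal/mol over the calculated value. As for position, the blind forecast that the transition state would be central does not hold: judged by how far the bond changes have come, the transition state is early.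

Next, do the two new bonds change together or one after the other? C1-C7 is half changed at 46% of the stretch of the path in which the bonds change; C6-C4 is half changed at 58% of that stretch. The blind forecast that C1-C7 would change before C6-C4 along the path has the numbers leaning for it: they put C1-C7 ahead, though not by enough on every measure for a firm call. The forecast that the path would run in one stage holds: along the path the bonds change in one stage.

I return to C1-C7 and C6-C4. 73% into the stretch of the path in which the bonds change, the electronic energy at B3LYP-D3(BJ)/def2-SVP in the gas phase stands at 4.2 kcal/mol below the minimum at the reactant end of the path; C1-C7 is 1.69 Å long (bond order 0.91), C6-C4 is 2.07 Å long (0.67). The point at 73% of that stretch is not the path's end: its energy stands 33.4 kcal/mol above the minimum at the product end of the path. I close with a reaction energy of -37.6 kcal/mol in electronic energy between the minima at the two ends of the path at B3LYP-D3(BJ)/def2-SVP in the gas phase.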